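What happens in this step, where propene meets an ethyl-substituted hydroxylamine, and what should I make of its barrier?

Start with the drawing, `C[CH:5]=[CH2:8].ON[CH2:4][CH3:1]>>C[CH2:5][CH3:8].ON[CH:4]=[CH2:1]`: a methyl group sits on C5, and a nitrogen bearing a hydroxy group and one hydrogen sits on C4. In this step, as in every member of its class, two carbon-hydrogen bonds form, two carbon-hydrogen bonds break, a carbon-carbon single bond becomes a double bond and a carbon-carbon double bond becomes a single bond; the members are steps that start from two molecules, all from a public data set and recomputed here. Membership goes by the changing bonds and by which of them share an atom, not by what else the molecules bear; the largest member has 10 non-hydrogen atoms.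

Now take each molecule in turn. Propene carries its double bond between C5 and C8; C5 also bears one hydrogen, and C8 bears two. In the other molecule, C4 bears H4 and one further hydrogen, and it is joined to C1, a methyl carbon bearing H1 and two further hydrogens. Both hydrogens that change partner come from this molecule. H4-C4 breaks and C5-H4 forms. H1-C1 breaks and C8-H1 forms. At the saddle point the reacting atoms C4, H4, C5, C8, H1 and C1 form a ring of six atoms. In the products, C5-C8 drops to a single bond in propane, with H4 new on C5 and H1 new on C8. C4-C1 rises to a double bond in the other product, with the nitrogen and one hydrogen on C4 and two hydrogens on C1.

One level throughout, B3LYP-D3(BJ)/def2-SVP, geometries and harmonic frequencies included; 298.15 K, ideal gases at 1 atm each; in this class two molecules meet at the saddle point; each barrier is taken from the separated molecules. Zero-point energy, thermal enthalpy and entropy all change on the way up; the first two changes, and minus the temperature times the third, make the electronic barrier a free energy of activation. In free energy the barrier of this step reads 52.1 kcal/mol, in electronic energy 44.6 kcal/mol: they differ by the correction, +7.5 kcal/mol. At the saddle point the two partners travel and tumble as one body; the free motion that is lost shows in the entropy term, +12.1 kcal/mol by itself. Among 74 steps of this class the correction runs from +7.2 kcal/mol to +9.0 kcal/mol in four cases of five, with +8.1 kcal/mol as its median; the step told here lies inside that range. With only the electronic barrier of a further step in hand: add 8.1 kcal/mol, keep 0.9 kcal/mol as margin; at least four of five counted steps lay inside. On this step the rule predicts 52.7 kcal/mol, the calculation finds 52.1 kcal/mol, 0.6 kcal/mol away, inside the margin. On the same geometries the more reliable ωB97M-V/def2-TZVP gives this step an electronic barrier of 52.8 kcal/mol.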